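`[H]/N=[C:6](\C)[C:7](=C)/[CH:8]=[CH:5]\[NH2:2]`

I start with the bookkeeping. C6-H2 forms. N2-H2 breaks. C6-C7 breaks. That is the whole list of bonds made and lost, and I hold on to it.

Now the molecule itself, `[H]/N=[C:6](\C)[C:7](=C)/[CH:8]=[CH:5]\[NH2:2]`. C6 is the imine carbon and carries a methyl group. It is bonded to C7, which bears a terminal methylene group. C7 is joined to C8, C8 to C5, and C5 carries the amino nitrogen N2 with H2 on it. I walk round: H2, N2, C5, C8, C7, C6, and back to H2. Six atoms, so the reacting atoms form a ring of six at the transition state.

What comes out? The whole change is `[H]/N=[C:6](\C)[C:7](=C)/[CH:8]=[CH:5]\[NH2:2]>>[H]/N=[CH:6]\C.[H]/[N:2]=[CH:5]/[CH:8]=[C:7]=C`. C6 leaves with H2 as the small imine `[H]/N=C\C`. What remains is `[H]/[N:2]=[CH:5]/[CH:8]=[C:7]=C`. In the drawn structures N2-C5 rises to a double bond, C8-C5 drops to a single bond, and C7-C8 rises to a double bond. C7 now holds two double bonds, an allene carbon.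

My questions are these. Where on the path does the transition state lie? How do the two bonds to H2 stand against each other there? How high is the barrier?

I fix the terms, once. For energies, the level is B3LYP-D3(BJ)/def2-SVP in the gas phase and the energies are given in electronic energy, unless something else is named; a barrier is counted from the minimum at the reactant end of the path. For the bonds, by bond order is meant the Wiberg bond order in the IAO basis, by charge the IAO charge.

I go to the reactant end of the stretch and look at three things: how close H2 is to C6, whether N2 still holds H2, and how long the link from C6 to C7 is. In the calculation, 2% into the stretch of the path in which the bonds change, the electronic energy at B3LYP-D3(BJ)/def2-SVP in the gas phase stands at 39.4 kcal/mol above the minimum at the reactant end of the path; C6-H2 is 1.87 Å long (bond order 0.04), N2-H2 is 1.02 Å long (0.86), C6-C7 is 1.82 Å long (0.83).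

Next I want to know whether the path has any pause in it. As computed, the path has a single stage.

Then I move on to the top. I keep my eye on the same three distances, and above all on H2, which sits between its two partners. Here, 41% into the stretch of the path in which the bonds change, the electronic energy at B3LYP-D3(BJ)/def2-SVP in the gas phase stands at 77.4 kcal/mol above the minimum at the reactant end of the path; C6-H2 is 1.29 Å long (bond order 0.50), N2-H2 is 1.38 Å long (0.38), C6-C7 is 2.10 Å long (0.36).

That is the saddle point itself: the transition state lies at 41% of the stretch of the path in which the bonds change. As for its character, judged by how far the bond changes have come, the transition state is central.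

Now the hydrogen. It has one old partner and one new one. How do the two compare at the top? By the bond orders, C6-H2 and N2-H2 are about equally far along at the transition state.

The height remains. The path's own value is a barrier of 77.4 kcal/mol in electronic energy above the minimum at the reactant end of the path at B3LYP-D3(BJ)/def2-SVP in the gas phase. A single-point check on the same geometry yields a barrier of 78.4 kcal/mol in electronic energy above the minimum at the reactant end of the path at ωB97M-V/def2-TZVP//B3LYP-D3(BJ)/def2-SVP in the gas phase.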